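Which bonds have to be made and broken in `c1ccc([C:3]2(c3ccccc3)[N:5]=[N:1][CH2:9][S:6]2)cc1>>c1ccc([C-:3](c2ccccc2)[S+:6]=[CH2:9])cc1.[N:5]#[N:1]`, and what stands on each side of the arrow?

C9-N1 and N5-C3 are the two bonds that break. As drawn, from left to right, this step is a loss of dinitrogen from a 2,5-dihydro-1,3,4-thiadiazole to a reactive thiocarbonyl ylide, which goes on to a thiirane in the Barton-Kellogg olefination. Every bond on the product side links a pair of atoms already linked on the left, and that leaves the list of bonds to make empty; the changes there are changes of bond order.

On the left stands one molecule, a five-membered ring that runs C3, N5, N1, C9, S6 and back to C3, with a double bond between N1 and N5. C3 bears two phenyl groups, and C9 bears two hydrogens. With those two bonds cut, N1 and N5 leave the ring as a unit, the dinitrogen molecule on the right, and N1-N5 rises to a triple bond. The atoms that remain form an open chain, C3 to S6 to C9, the other molecule on the right. At its end C9-S6 rises to a double bond, which gives a methylene end at C9. C3 has three bonds as drawn and carries a formal negative charge. S6 carries a formal positive charge, and the two charges cancel, leaving the ylide neutral overall.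

Throughout this class one molecule becomes two; the geometries, the harmonic frequencies and the energies all come from one level, B3LYP-D3(BJ)/def2-SVP in the gas phase; a reaction energy here is the product side's energy less the reactant side's, taken between the separate, relaxed molecules of the two sides. This step's reaction energy: 3.2 kcal/mol in electronic energy, -1.3 kcal/mol with zero-point energy; the correction is -4.5 kcal/mol. Zero-point energy is what vibrations hold even at absolute zero; where one molecule splits, some of its vibrations turn into translation and rotation of the two parts, which takes from the product side's zero-point energy. Whatever the class, over 8,144 computed steps in which one molecule becomes two, the largest with 24 non-hydrogen atoms, the corrections have their median at -3.8 kcal/mol; -5.0 kcal/mol to -2.4 kcal/mol holds four in five; a step of an unknown class can go by this: take 3.8 kcal/mol off its electronic reaction energy, give or take 1.4 kcal/mol. Set apart as this class, 31 counted steps show a median correction of -4.5 kcal/mol, with -5.0 kcal/mol to -4.2 kcal/mol for four in five; the step told here stands inside that range. For a further step of the class: take 4.5 kcal/mol off its electronic reaction energy to obtain the one with zero-point energy; margin 0.5 kcal/mol, that range's farthest reach from its median; such a margin covers the correction alone and says nothing of how accurate either reaction energy is. For this step the coarser estimate is -0.6 kcal/mol, the computed value -1.3 kcal/mol: 0.7 kcal/mol away, inside the coarser rule's margin of 1.4 kcal/mol. With the class's median, 3.2 kcal/mol less 4.5 kcal/mol, the estimate for this step, -1.3 kcal/mol, meets the computed value to the tenth; the nearer estimate is the class's. On the same geometries the more reliable ωB97M-V/def2-TZVP gives this step an electronic reaction energy of +0.6 kcal/mol.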